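What bonds change in `CS[C:9](=[S:7])[O:4][CH2:6][CH2:5]C1CCC1>>CS[C:9]([SH:7])=[O:4].C1CC([CH:5]=[CH2:6])C1`, and how far and which way is its barrier corrected?

At the saddle point the reacting atoms form a ring of six: S7, C9, O4, C6, C5 and H5. As drawn, from left to right, this step is a Chugaev elimination.

The reactant `CS[C:9](=[S:7])[O:4][CH2:6][CH2:5]C1CCC1` is a neutral xanthate ester. Its central carbon, C9, carries three groups: S7, a thione sulfur joined by a double bond; a methylthio group; and O4, joined by a single bond. O4 bears a two-carbon chain. C6 is a methylene group bonded to O4 and C5, and C5 is a second methylene group bonded to C6 and to a cyclobutyl ring. H5 is one of the two hydrogens on C5. The cyclobutyl group is the one substituent on the chain: it stands on C5, and C6 carries nothing beyond O4, C5 and its two hydrogens. As drawn, S7 and H5 are linked through C9, O4, C6 and C5, a path five bonds long.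

H5-S7 forms and H5-C5 breaks. C6-O4 breaks, and the one molecule becomes two. C5-C6 rises to a double bond. O4-C9 rises to a double bond, and C9-S7 drops to a single bond. The bond from C9 to the methylthio sulfur stands on both sides of the arrow, and the four-membered ring is drawn the same on both sides.

The products are `CS[C:9](=[O:4])[SH:7]`, where C9 now bears a carbonyl oxygen and a thiol sulfur, and `C=CC1CCC1`, where the cyclobutyl ring bears a new terminal alkene.

Counted from the reactant at its lowest located minimum; in this class one molecule passes through the saddle point; all at B3LYP-D3(BJ)/def2-SVP in the gas phase, the geometries and harmonic frequencies too. Zero-point energy is what a molecule's vibrations keep at absolute zero; a barrier takes in its change from starting point to saddle point. In electronic energy 38.8 kcal/mol, with zero-point energy 34.2 kcal/mol: this reaction's correction comes to -4.6 kcal/mol. 109 reactions of the class are counted: their median correction is -4.5 kcal/mol, and four of five run from -5.2 kcal/mol to -3.6 kcal/mol. Taking 4.5 kcal/mol off the electronic barrier of each of these reactions gave the one with zero-point energy to within 0.9 kcal/mol in at least four cases in five: the margin to keep. Here: 34.3 kcal/mol with the median correction, 34.2 kcal/mol by the calculation: 0.1 kcal/mol apart, inside the margin.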